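What happens to the bonds when this oxetane alcohol comes apart into three molecules, and how far is the barrier of such a step corrected?

Start from the drawing, `C1OC[CH:4]1[CH2:7][CH2:1][OH:8]>>C1OC[C:4]1=[CH2:7].[H][H].[O:8]=[CH2:1]`: a hydroxyl group, O8 with H8, sits on C1, and C1 is joined through C7 to C4, a ring carbon that carries H4. Sorted by what happens to the bonds, this step stands with steps that start from one molecule, from two public data sets, recomputed at one level, in which likewise a hydrogen-hydrogen bond forms, a carbon-carbon bond breaks, a carbon-hydrogen bond breaks, a hydrogen-oxygen bond breaks, a carbon-carbon single bond becomes a double bond and a carbon-oxygen single bond becomes a double bond. Membership goes by the changing bonds and by which of them share an atom, not by what else the molecule bears; the largest member has 8 non-hydrogen atoms.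

The reactant, `[OH:8][CH2:1][CH2:7][CH:4]1COC1`, is a primary alcohol with an oxetane ring, a four-membered ring of three carbons and one oxygen. Both C1 and C7 are methylene carbons. The C4-H4 bond breaks, the O8-H8 bond breaks, and the C1-C7 bond breaks, which cuts the side chain between its two carbons. At the saddle point the reacting atoms form a ring of six atoms: H4, C4, C7, C1, O8 and H8. C7-C4 rises to a double bond in `[CH2:7]=[C:4]1COC1`, where C4 now bears a methylene end on the ring. O8-C1 rises to a double bond in formaldehyde, `[CH2:1]=[O:8]`. H8-H4 forms and gives the hydrogen molecule, `[H][H]`.

The two barriers are taken from the minimum at the reactant end of the path; one level serves throughout, B3LYP-D3(BJ)/def2-SVP in the gas phase, for geometries and harmonic frequencies too; in this class one molecule passes through the saddle point. The energy that vibrations keep at absolute zero, the zero-point energy, differs between starting point and saddle point: that difference is added to the electronic barrier. The electronic barrier of this step, 85.0 kcal/mol, becomes 76.8 kcal/mol with zero-point energy: the correction amounts to -8.2 kcal/mol. 41 steps of the class are counted: their median correction is -7.3 kcal/mol, and four of five run from -8.4 kcal/mol to -6.2 kcal/mol; this step's correction lies inside that range. An estimate for a further step of the class: its electronic barrier with 7.3 kcal/mol taken off, give or take 1.1 kcal/mol; at least four counted steps in five bear that out. Checked on this step itself: 77.7 kcal/mol from the rule, 76.8 kcal/mol from the calculation, a distance of 0.9 kcal/mol, inside the margin. This step's electronic barrier is better taken from ωB97M-V/def2-TZVP, which on the same geometries gives 94.2 kcal/mol.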